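Which bonds have to be made and broken in `Cl[C:7]1=[CH:12][CH2:9][CH2:13][CH:5]=[CH:2]1.O=C1OC(=O)[CH:6]=[CH:1]1>>Cl[c:7]1[cH:12][cH:9][cH:13][cH:5][cH:2]1.O=C1OC(=O)[CH2:6][CH2:1]1`, and how high is the barrier of this step?

Two bonds have to be made, H9-C1 and H13-C6, and two have to be broken, H9-C9 and C13-H13. The step drawn here, read from left to right, is a transfer of two hydrogens from a dihydroarene to an alkene, drawn as one step.

Let us read the two molecules in turn. The one that gives up the hydrogens is `Cl[C:7]1=[CH:12][CH2:9][CH2:13][CH:5]=[CH:2]1`, a six-membered ring of carbon atoms that runs C7, C12, C9, C13, C5, C2 and back to C7. C7-C12 and C5-C2 are drawn as double bonds, and the single bond C2-C7 joins them. Chlorine stands on C7. C9 and C13 are the two saturated ring carbons. They are bonded to each other, and each bears two hydrogens: H9 is one of the pair on C9, and H13 is one of the pair on C13. C12 lies between C9 and the chlorine-bearing C7.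

The molecule that takes up the hydrogens is `O=C1[CH:1]=[CH:6]C(=O)O1`, a five-membered ring of one oxygen, two carbonyl carbons, C1 and C6. C1-C6 is its carbon-carbon double bond. C1 and C6 each bear one hydrogen and each is bonded to a carbonyl carbon.

H9 arrives on C1 and the former H13 on C6, and C1-C6 drops to a single bond. In the six-membered ring, C9-C13, C9-C12, C13-C5 and C2-C7 gain double-bond character, while C5-C2 and C7-C12 give up theirs. New in the products are the benzene ring of `Clc1ccccc1`, and the two hydrogens on each of C1 and C6 in `O=C1CCC(=O)O1`.

Electronic energies in the gas phase, barriers from the separated molecules; both levels on geometries from B3LYP-D3(BJ)/def2-SVP. The barrier of this step: 25.0 kcal/mol at B3LYP/def2-SVP; 18.3 kcal/mol at B3LYP-D3(BJ)/def2-SVP; the move, -6.7 kcal/mol. Over 33 steps of the class, computed alike, that change has a median of -8.2 kcal/mol; its middle eight tenths run from -10.6 kcal/mol to -5.1 kcal/mol: this step lies inside that span. In eight of ten or more of these steps the class's median, added to the barrier at B3LYP/def2-SVP, gave the barrier at B3LYP-D3(BJ)/def2-SVP to within 3.1 kcal/mol: on a next step of the class computed alike allow for that much. On this step itself 25.0 kcal/mol with the median added gives 16.8 kcal/mol, 1.5 kcal/mol from the 18.3 kcal/mol at B3LYP-D3(BJ)/def2-SVP: within that allowance; with nothing added the two barriers lie 6.7 kcal/mol apart; this step is one of the 33 steps counted. On the same geometries the more reliable ωB97M-V/def2-TZVP gives this step a barrier of 29.9 kcal/mol.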